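What does the step `CO[C:5]([O:3][CH2:4][C:7](c1ccc(Br)cc1)=[CH2:8])=[S:1]>>CO[C:5](=[O:3])[S:1][CH2:8][C:7](c1ccc(Br)cc1)=[CH2:4]` make and break, and what does it say for a further step of its class?

The bond S1-C8 has to be made and the bond O3-C4 has to be broken. As drawn, from left to right, this step is a [3,3] rearrangement of an O-allylic thiono compound to the S-allylic thiolo compound, drawn as one step.

In the reactant, `[CH2:8]=[C:7]([CH2:4][O:3][C:5](=[S:1])OC)c1ccc(Br)cc1`, C5 carries a methoxy group, a double bond to S1 and a single bond to O3. O3 is joined to the methylene carbon C4, and C4 is joined to C7. C7 bears a phenyl ring with bromine at the para position and holds a double bond to the terminal methylene carbon C8. In the product, `[CH2:4]=[C:7]([CH2:8][S:1][C:5](=[O:3])OC)c1ccc(Br)cc1`, C5 carries the methoxy group, a double bond to O3 and a single bond to S1. S1 is joined to the methylene carbon C8, and C8 is joined to C7. C7 bears the bromophenyl ring and holds a double bond to C4, which is the terminal methylene carbon on this side.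

Around C5, the bond C5-O3 rises to a double bond and S1-C5 drops to a single bond. Around C7, the bond C4-C7 rises to a double bond and C7-C8 drops to a single bond. The new bond S1-C8 ties the sulfur to a carbon bearing two hydrogens, and the lost bond O3-C4 had tied the oxygen to a carbon bearing two hydrogens. The aryl ring stands on C7, the atom between C4 and C8. At the transition state the reacting atoms form a ring of six atoms, a chair.

The energies are electronic, in the gas phase; both levels are run on one set of geometries, from B3LYP-D3(BJ)/def2-SVP; by reaction energy is meant the difference between the reactant and the product, each at its lowest located minimum. From B3LYP-D3(BJ)/def2-SVP to ωB97M-V/def2-TZVP this step's reaction energy goes from -14.5 kcal/mol to -16.3 kcal/mol: the reaction energy shifts by -1.8 kcal/mol. For this class (344 counted steps), the shift has a median of -1.3 kcal/mol, eight of ten from -1.9 kcal/mol to -0.8 kcal/mol; this step, one of those counted, lies inside that span. With a further step of this class in hand, the estimate of the reaction energy at ωB97M-V/def2-TZVP is the value at B3LYP-D3(BJ)/def2-SVP less 1.3 kcal/mol, with a margin of 0.6 kcal/mol, that span's farthest reach from its median; the margin is on the shift between the two levels alone, not on how accurate either level is. Applied to this step, the rule turns -14.5 kcal/mol into -15.8 kcal/mol (less 1.3 kcal/mol), where ωB97M-V/def2-TZVP gives -16.3 kcal/mol, a gap of 0.5 kcal/mol, inside the margin.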